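`C/[CH:4]=[CH:9]/[CH:7]=[CH:5]/C=O.C[N:3]=[O:6]>>C[C@@H:4]1[CH:9]=[CH:7][C@H:5](C=O)[N:3](C)[O:6]1`

`C/[CH:4]=[CH:9]/[CH:7]=[CH:5]/Cl.C[N:3]=[O:6]>>C[C@H:4]1[CH:9]=[CH:7][C@@H:5](Cl)[N:3](C)[O:6]1`

The two reactions drawn here belong to one class: read from left to right, each is a hetero-Diels-Alder reaction of a diene with a heterodienophile.

One group is swapped between these two drawings: the formyl group on C5 of the formyl member is a chlorine atom on C5 of the chloro member. That swap sits directly on a reacting atom, as C5 is one of the two diene carbons that takes a new bond. In both members the diene is a chain of four carbons, C4, C9, C7 and C5, with double bonds drawn at C4-C9 and C5-C7, and a methyl group on C4. The partner in both is nitrosomethane, in which N3 carries a methyl group and is double-bonded to O6. Two bonds form, C5-N3 and C4-O6, and no bond breaks outright. C5-C7, C9-C4 and N3-O6 each drop to a single bond, and C7-C9 rises to a double bond. Each product is a ring of six atoms: O6, N3, C5, C7, C9 and C4. The ring holds a nitrogen-oxygen single bond, with the methyl group still on N3 and one carbon-carbon double bond at C7-C9. C4 keeps its methyl group, and C5 keeps the formyl group in the formyl member and the chlorine atom in the chloro member.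

The energies at both levels rest on the geometries optimised at B3LYP-D3(BJ)/def2-SVP; every barrier below is an electronic energy in the gas phase; a gap is called only where it is larger than 1.0 kcal/mol; the zero of both barriers is the separated molecules. At B3LYP-D3(BJ)/def2-SVP the calculation gives 11.3 kcal/mol for the formyl member and 10.8 kcal/mol for the chloro member; with 0.5 kcal/mol between the two, the barriers are too close to call. The formyl member's barrier stands at 16.3 kcal/mol and the chloro member's at 14.9 kcal/mol at B3LYP-D3(BJ)/def2-TZVP, a gap of 1.4 kcal/mol with the chloro member as the lower. The change from B3LYP-D3(BJ)/def2-SVP to B3LYP-D3(BJ)/def2-TZVP moves the formyl member's barrier by +5.0 kcal/mol and the chloro member's by +4.1 kcal/mol; the gap between the two, counted as the chloro member's barrier less the formyl member's, changes from -0.5 kcal/mol to -1.4 kcal/mol, by 0.9 kcal/mol. For the 509 pairs counted in this class, which 516 reactions make up, a single barrier moves by a median of 3.8 kcal/mol, the gap of a pair by a median of 0.3 kcal/mol, signs left aside; eight of ten gaps stay within 0.9 kcal/mol; where the gap is called at B3LYP-D3(BJ)/def2-SVP, in 357 pairs, the order holds at B3LYP-D3(BJ)/def2-TZVP in 334, turns in 1 and is too close to call in 22; this pair is one of those counted. Where a further pair of the class comes in, the gap at B3LYP-D3(BJ)/def2-SVP carries over to B3LYP-D3(BJ)/def2-TZVP as it is, within 0.9 kcal/mol in eight cases of ten; against a gap's 0.3 kcal/mol, a barrier's own median move is 3.8 kcal/mol: twice as much or more; the 0.9 kcal/mol comes from the spread of the gaps' moves and says nothing of the error of either level. Here the gap moves by 0.9 kcal/mol, which is within the allowance of 0.9 kcal/mol; and an order that cannot be called at B3LYP-D3(BJ)/def2-SVP is called at B3LYP-D3(BJ)/def2-TZVP: the lower barrier is the chloro member's.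

How often such an estimate holds was counted on some computed cases of the class; for further cases it may hold less often.

The members are compared by their exo transition states, and the endo ones are left out.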